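The forecaster saw the two drawn molecules, the product, the list of bonds that change and the method to be used; no energy, length or bond order of the calculation was available to it. What anyone can read off the drawings comes first. The whole change is `[CH:5]#[N+:1][NH-:2].CC(C)(C)/[CH:7]=[CH:8]/[N+](=O)[O-]>>CC(C)(C)[C@@H:7]1[NH:2][N:1]=[CH:5][C@H:8]1[N+](=O)[O-]`. In the naming used below, partner A is `[CH:5]#[N+:1][NH-:2]`, which bears N1, N2 and C5, and partner B is `CC(C)(C)/[CH:7]=[CH:8]/[N+](=O)[O-]`, which bears C7 and C8. Partner A is a chain of three heavy atoms, C5, N1 and N2, with a formal positive charge on N1 and a formal negative charge on N2, and with one hydrogen on each end atom. Partner B is an alkene whose C7 bears a tert-butyl group and whose C8 bears a nitro group. In the product `CC(C)(C)[C@@H:7]1[NH:2][N:1]=[CH:5][C@H:8]1[N+](=O)[O-]` the five labelled atoms make up a ring. C5-C8 forms and N2-C7 forms. C8-C7 drops to a single bond, and the drawn triple bond C5-N1 becomes a double bond.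

From these drawings the forecaster reasoned toward four items. It reasoned that a three-atom partner bearing only hydrogens on its ends should be highly reactive. The forecaster thought that the nitro group makes the alkene short of electrons, so that the filled orbital of the three-atom partner would interact chiefly with the empty orbital of the alkene. Such a pairing was expected to give a barrier beneath those of plain alkenes. For the two new bonds the forecaster argued from the substituents. The forecaster judged that the carbon-carbon contact carries the main orbital overlap and has free access, so that it should be the more developed and the shorter of the two at the saddle point. The nitrogen-carbon contact was expected to be the weaker interaction, and the forecaster thought that the tert-butyl group next to it would keep it long. Finally, the forecaster reasoned that a cheap climb and an energy-releasing ring closure should leave the saddle point close to the starting geometry; the three-atom chain would have bent only a little there, and the alkene carbons would remain close to flat. Its guess for the position of the saddle point was therefore an early one.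

Now the calculation, beginning with geometry. In the optimised saddle point the reacting atoms form a ring of five atoms, the path runs in one stage, and the structure has a single imaginary frequency of 365i cm-1. The carbon-carbon contact is found with a C5-C8 distance of 2.37 Å at the transition state, which may be set against a C5-C8 distance of 1.51 Å at the product end of the path. On this length, the blind forecast of 2.15 Å for C5-C8 at the transition state is 0.22 Å shorter than the calculated value. The other contact shows an N2-C7 distance of 2.29 Å, and the finished ring has an N2-C7 distance of 1.48 Å at the product end of the path. The blind forecast of 2.55 Å for N2-C7 at the transition state is 0.26 Å longer than the calculated value. The guess that the carbon-carbon contact would be the shorter of the two at the saddle point did not hold.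

How much bonding do these distances carry? For what follows, the charges are IAO charges and the bond orders are of Wiberg's kind, in the IAO basis, at B3LYP-D3(BJ)/def2-SVP. The analysis finds that the bond order of C5-C8 at the transition state, 0.22, and that of N2-C7, 0.27, are about the same. Within the partners the calculation has C5-N1 with a bond order of 2.18 at the transition state, C8-C7 with a bond order of 1.58 and N1-N2 with a bond order of 1.45. As a measure of progress, the two forming bonds have made 25% of their change in bond order on average, and the same analysis assigns a synchronicity of 0.90 at the transition state. Concerning the position of the saddle point along the path, the blind forecast that the transition state would be early holds: the transition state is early.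

The energies remain. By convention, the level is ωB97M-V/def2-TZVP//B3LYP-D3(BJ)/def2-SVP in the gas phase and the energies are given in electronic energy, unless something else is named; a barrier is counted from the separated molecules. The ring closure comes with a reaction energy of -67.8 kcal/mol in electronic energy between the separate, relaxed molecules of the two sides at ωB97M-V/def2-TZVP//B3LYP-D3(BJ)/def2-SVP in the gas phase. A decomposition at the level of the geometry states what the approach costs each molecule: the 11.0 kcal/mol of electronic energy to distort partner A, the 6.5 kcal/mol of electronic energy to distort partner B and the electronic interaction energy of -17.4 kcal/mol between them add up to the barrier of 0.1 kcal/mol in electronic energy above the separated molecules at B3LYP-D3(BJ)/def2-SVP in the gas phase. Between the two molecules, the electronic distortion energy of partner B at B3LYP-D3(BJ)/def2-SVP in the gas phase, 6.5 kcal/mol, is smaller than that of partner A, 11.0 kcal/mol. The single-point energy on this geometry yields a barrier in electronic energy above the separated molecules at ωB97M-V/def2-TZVP//B3LYP-D3(BJ)/def2-SVP in the gas phase that comes to 3.3 kcal/mol. For the height of the climb, the blind forecast of 9.0 kcal/mol for the barrier in electronic energy above the separated molecules at ωB97M-V/def2-TZVP//B3LYP-D3(BJ)/def2-SVP in the gas phase lies 5.7 kcal/mol over the calculated value.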